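As drawn in `C1CC1[NH2+:5][BH3-:6].C[C:4](CF)=[O:9]>>C1CC1[NH:5][BH2:6].C[C@@H:4](CF)[OH:9]`, a cyclopropyl group stands on N5 of the amine borane; N5 also bears H5 and one further hydrogen and is joined to B6. N5 carries a formal positive charge, and B6, which bears H6 and two further hydrogens, carries a formal negative charge. The partner is the ketone fluoroacetone: its carbonyl carbon C4, double-bonded to O9, bears a methyl group and a fluoromethyl group. Two hydrogens pass from the amine borane to the ketone. H6 leaves boron as B6-H6 breaks and arrives at carbon as H6-C4 forms; H5 leaves nitrogen as H5-N5 breaks and arrives at oxygen as H5-O9 forms. C4-O9 drops to a single bond in the same step. The products are a neutral aminoborane, with the formal charges gone from N5 and B6, and an alcohol in which C4 bears the former H6 and is a stereocentre, drawn with one configuration, and O9 bears the former H5.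

We have computed 41 reactions of this reaction's class ourselves and counted them into a card (the numbers of one class's reactions, counted together); as drawn, each of them is a transfer of two hydrogens from an amine borane to a carbonyl group; without exception they pair ammonia borane with an aldehyde whose formyl group stands on a saturated carbon, or a ketone, or an amine borane with formaldehyde, an aldehyde whose formyl group stands on a saturated carbon, or a ketone; in all they have 8 to 11 non-hydrogen atoms. At ωB97M-V/def2-TZVP//B3LYP-D3(BJ)/def2-SVP in the gas phase, all energies are electronic; a barrier counts from the separated molecules. Half of the card's barriers lie under 3.4 kcal/mol, half over it; the middle eight tenths reach from 1.3 kcal/mol to 7.8 kcal/mol. The card checks itself: one member is left out and estimated by the median of the rest, and so each in turn; the mean miss is 2.3 kcal/mol, and for 46% of the members the estimate comes within two kcal/mol. The other members' median gives this reaction 3.4 kcal/mol. Calculated, this reaction's barrier is 4.7 kcal/mol. Against the card's middle eight tenths this barrier lies inside the span. Estimate and calculation lie 1.3 kcal/mol apart, the estimate too low; on the mean the card errs by 2.3 kcal/mol, so this miss is the smaller. At the saddle point, in eight of ten of the card's reactions H5-O9 measures between 1.31 Å and 1.44 Å; the card's estimate is 1.39 Å, the calculated length 1.38 Å; in eight of ten of the card's reactions H6-C4 measures between 1.37 Å and 1.42 Å; the card's estimate is 1.40 Å, the calculated length 1.38 Å; in eight of ten of the card's reactions H5-N5 measures between 1.11 Å and 1.18 Å; the card's estimate is 1.14 Å, the calculated length 1.14 Å; in eight of ten of the card's reactions B6-H6 measures between 1.35 Å and 1.38 Å; the card's estimate is 1.36 Å, the calculated length 1.36 Å.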